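`c1(CC=C(C)C)c(O)c(CC=C(C)C)c(c2c1O[C@H](c1c(cc(O)cc1)O)C[C:1]2=[CH2:7])O.C[C:8](C)C`

C7-C8 is the bond I have to make, and here is the drawing: `c1(CC=C(C)C)c(O)c(CC=C(C)C)c(c2c1O[C@H](c1c(cc(O)cc1)O)C[C:1]2=[CH2:7])O.C[C:8](C)C>>c12c(c(c(O)c(c1O)CC=C(C)C)CC=C(C)C)O[C@H](c1ccc(cc1O)O)C[C:1]2[CH2:7][C:8](C)(C)C`. No bond is drawn as broken. C7-C1 turns into a single bond. As drawn, the step is an attack of a carbon radical at the methylene carbon of a vinyl arene. Now I look at what sits on these atoms. C7 carries two hydrogens. C8 carries three methyl groups and the unpaired electron. C1 belongs to the ring that holds the ring oxygen, and it is bonded to an arene carbon. One neighbour of that arene carbon carries a hydroxyl group, and the other carries the ring oxygen. In the product the unpaired electron is drawn on C1.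

I write down what is open. How close is C8 to C7 at the transition state? How far has C7-C1 stretched there? How high does the barrier lie? Where does the step finish in energy?

I take the double bond of the drawing now, and the computation shows C7-C1 of length 1.33 Å at the start of the path. Next I look at the saddle point. The two bonds I care about appear as C7-C8 at 2.32 Å at the saddle point and C7-C1 at 1.36 Å at the saddle.

I am ready for the height, and one convention comes with it: gas-phase free energy (Grimme's treatment of low modes, at 298 K and 1 atm) is meant, measured from the complex of the two partners. Both geometries and energies stem from a neural network potential, OrbMol v2. For this addition the calculation yields an 8.5 kcal/mol barrier. Only one starting conformer and arrangement of the partners was followed.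

Now I turn to the other side of the arrow. The optimised structure shows C7-C8 at 1.56 Å at the product end of the path and C7-C1 at 1.50 Å at the path's product end. One question remains, and I answer it plainly: the step comes with a reaction energy of -19.3 kcal/mol from the first minimum to the last. The potential was built to copy ωB97M-V in def2-TZVPD.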